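What could the forecaster see? Only the drawn structures, the list of bonds that change, and the method to be used. No number of any kind. I put myself in the same seat and read the drawing myself.

The reactant is `O=[C:8]1[O:7]C[C@@H:3]1[CH3:2]`. It is a ring of four atoms. C8 is the carbonyl carbon. It is bonded to O7 and to C3. C3 carries the methyl carbon C2. The product is `O=[C:8]=[CH:3]C[O:7][CH3:2]`, an open chain. I compare the two drawings. C2-O7 forms. C3-C2 breaks. C8-O7 breaks. C3-C8 rises to a double bond. The reacting atoms C2, C3, C8 and O7 make a ring of four atoms at the saddle point.

Now the forecast. The forecaster judged the methyl shift to be the hardest part. It reasoned that C2 would have to be partly bound to C3 and to O7 at once, with poor overlap on both sides. It thought that alkyl shifts of this kind are intrinsically expensive when no lone pair or anionic centre assists. It expected no help for C3 from a heteroatom or an unsaturated neighbour, mistakenly overlooking that C3 does have an unsaturated neighbour, the carbonyl carbon C8. On the driving force, the forecaster argued that the gains and the losses of opening the ring would largely cancel. The forecaster concluded that neither side would pull the transition state toward itself, so it expected a central one. For the barrier it expected a value typical of forbidden-like alkyl shifts. For the lengths, the forecaster pictured C3-C2 stretched with the methyl group roughly between its two partners. It thought that C8-O7 should be lengthened as well, since the forecaster assumed that O7 could only receive the methyl group from an opened ring.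

I turn to the geometry. The calculation gives 2.16 Å for C2-O7 and 2.49 Å for C3-C2 and 1.86 Å for C8-O7 at the transition state. I want bond orders next, and I fix the terms: by bond order is meant the Wiberg bond order in the IAO basis, by charge the IAO charge, at B3LYP-D3(BJ)/def2-SVP on the data set's geometries. On the new bond: C2-O7 has made 34% of its change in bond order at the transition state. On the two breaking bonds: C3-C2 has made 73% of its change in bond order, and C8-O7 has made 61% of its change in bond order. On the average: the three forming and breaking bonds have made 56% of their change in bond order on average. The remaining ring bond appears as C3-C8 with a bond order of 1.32.

Now I need energies. The convention comes with them: barriers are counted from the reactant as the data set optimised it on its own; unless something else is named they are given in electronic energy, in the gas phase, at B3LYP-D3/TZVP. The energies are the RGD1 data set's own, at B3LYP-D3/TZVP; the set assigned the saddle point to this reaction with a trained classifier and reports no path followed from it at a DFT level; bond orders and charges are ours, at B3LYP-D3(BJ)/def2-SVP on the data set's geometries. The calculation gives a barrier in electronic energy at B3LYP-D3/TZVP in the gas phase (above the reactant as the data set optimised it on its own) that comes to 105.3 kcal/mol. Between the two sides it gives a reaction energy of 25.8 kcal/mol in electronic energy at B3LYP-D3/TZVP in the gas phase (between the molecules of the two sides, each as the data set optimised it on its own). At this level the calculation puts the reaction further uphill than the forecaster's guess that the gains and the losses would largely cancel. For the way back it gives a reverse barrier in electronic energy at B3LYP-D3/TZVP in the gas phase (above the product as the data set optimised it on its own) that comes to 79.4 kcal/mol.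

I go through the verdicts one by one. On the barrier: the blind forecast of 68.0 kcal/mol for the barrier in electronic energy at B3LYP-D3/TZVP in the gas phase (above the reactant as the data set optimised it on its own) came out 37.3 kcal/mol too low. On the position of the saddle point: the blind forecast that the transition state would be central holds: the saddle point is central. On the bond to the methyl group: the blind forecast of 2.15 Å for C3-C2 at the transition state came out 0.34 Å too short. On the acyl bond to oxygen: the forecast of 2.05 Å for C8-O7 came out 0.19 Å too long.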